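Which bonds are made and broken in `Cl[C:6](=[CH2:7])[CH:2]=[O:5].C1C[CH:1]=[CH:3]O1>>Cl[C:6]1=[CH:2][O:5][C@H:1]2CCO[C@H:3]2[CH2:7]1`, and how does the barrier of this step stand among the steps of its class? The bonds to be made are C7-C3 and O5-C1; no bond is broken outright, and four bonds change their order: C6-C2, C7-C6, C2-O5 and C3-C1. The step drawn here, read from left to right, is a hetero-Diels-Alder reaction of a heterodiene with an alkene. The heterodiene is `Cl[C:6](=[CH2:7])[CH:2]=[O:5]`, an aldehyde whose four-atom chain runs C7, C6, C2, O5. C7 is a terminal methylene end, doubly bonded to C6. C6 carries the chlorine and is singly bonded to C2, and C2 is the aldehyde carbon, with one hydrogen and a double bond to O5. The alkene is `C1C[CH:1]=[CH:3]O1`, a five-membered ring of one oxygen and four carbons. Its double bond joins C1 and C3, each with one hydrogen. C3 is bonded to the ring oxygen and C1 to a ring methylene. The methylene end C7 bonds to C3, the alkene carbon that bears the ring oxygen, and O5 bonds to C1. C6-C2 rises to a double bond. C7-C6 drops to a single bond, as do C2-O5 and C3-C1. In the calculation the transition state is endo, and its reacting atoms C7, C6, C2, O5, C1 and C3 form a ring of six atoms. The product `Cl[C:6]1=[CH:2][O:5][C@H:1]2CCO[C@H:3]2[CH2:7]1` holds a new six-membered ring containing O5, fused to the five-membered ring along C1-C3. The chlorine remains on C6, C1 now bears O5, and C3 now bears C7; C1 and C3 are stereocentres as drawn. Geometries from B3LYP-D3(BJ)/def2-SVP; on them electronic energies in the gas phase, barriers from the separated molecules. From B3LYP/def2-SVP to B3LYP-D3(BJ)/def2-SVP this step's barrier goes from 25.5 kcal/mol to 17.3 kcal/mol: by -8.2 kcal/mol. Of its class 153 steps are computed alike: for them that move has a median of -7.4 kcal/mol, and eight of ten lie between -8.5 kcal/mol and -6.5 kcal/mol: this step lies inside that span. Add the class's median to a barrier at B3LYP/def2-SVP: in eight of ten or more of these steps the sum lay within 1.1 kcal/mol of the barrier at B3LYP-D3(BJ)/def2-SVP; on a next step of the class allow for as much. Tried on this step: 18.1 kcal/mol expected, 17.3 kcal/mol found at B3LYP-D3(BJ)/def2-SVP: off by 0.8 kcal/mol, inside the allowance.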